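Start with the drawing, and look at the groups around the reacting atoms: `C[N:9]1[C:3](=[O:4])[C:10](=[O:7])[CH:2]=[C:5]1c1ncco1>>C/[N:9]=[C:5](\c1ncco1)[CH:2]=[C:10]=[O:7].[C-:3]#[O+:4]`. The step drawn here, read from left to right, is a loss of carbon monoxide from a pyrrole-2,3-dione to an imidoylketene. What is on the left? You have a single molecule built on a five-membered ring. N9 carries a methyl group and is bonded to C3 and C5. C3 and C10 are neighbouring carbonyl carbons, C3 bearing O4 and C10 bearing O7. C2 carries one hydrogen and is double-bonded to C5. C5 carries an oxazole ring, attached through the carbon that stands between that ring's nitrogen and oxygen. And on the right? There you find two molecules. One is the imidoylketene, an open chain running from N9 through C5 and C2 to C10 and O7. The other is carbon monoxide, made of C3 and O4 alone. Which bonds are gone? N9-C3 breaks, and C3-C10 breaks. Which are new? No pair of atoms gains a link that it lacked on the left; the new bonds are multiple bonds between atoms already joined. N9-C5 rises to a double bond, C10-C2 rises to a double bond, and C2-C5 drops to a single bond. C3-O4, a double bond in the ring, is a triple bond in carbon monoxide, with a formal negative charge on C3 and a formal positive charge on O4. Only the level of the energy changes: the geometries are those of B3LYP-D3(BJ)/def2-SVP; by reaction energy is meant the difference between the separate, relaxed molecules of the two sides; electronic energies in the gas phase are used throughout. This step's reaction energy is 38.1 kcal/mol at B3LYP/def2-SVP and 42.0 kcal/mol at B3LYP-D3(BJ)/def2-SVP, a shift of +3.9 kcal/mol. In this class, with 226 steps counted, shifts run from +3.4 kcal/mol to +4.2 kcal/mol in eight cases of ten, with a median of +3.9 kcal/mol; this step is among those counted and lies inside that span. For a further step in this class, add 3.9 kcal/mol to its reaction energy at B3LYP/def2-SVP to estimate the one at B3LYP-D3(BJ)/def2-SVP, with a margin of 0.5 kcal/mol (how far the span above reaches from its median); the margin tells how well the one level can stand in for the other in this class, not how accurate either is. On this step 38.1 kcal/mol plus 3.9 kcal/mol gives 42.0 kcal/mol, which is the value computed at B3LYP-D3(BJ)/def2-SVP to the tenth. This step's reaction energy is better taken from ωB97M-V/def2-TZVP, which on the same geometries gives +30.9 kcal/mol.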